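Let us start with the frontier orbitals of the two molecules in front of you, and you need to know who is who: partner A is `FC(F)(F)[C:4]#[N+:5][S-:3]`, which bears S3, C4 and N5, and partner B is `C[C:8](=[O:1])c1c(F)c(F)c(F)c(F)c1F`, which bears O1 and C8. The calculation places the HOMO of partner A at -6.9 eV at B3LYP-D3(BJ)/def2-SVP and the LUMO of partner A at -1.7 eV at B3LYP-D3(BJ)/def2-SVP. Beside them stand the HOMO of partner B at -7.5 eV at B3LYP-D3(BJ)/def2-SVP and the LUMO of partner B at -2.2 eV at B3LYP-D3(BJ)/def2-SVP. Which filled orbital faces which empty one across the narrower gap? The gap from the HOMO of partner B to the LUMO of partner A at B3LYP-D3(BJ)/def2-SVP, 5.8 eV, is larger than the gap from the HOMO of partner A to the LUMO of partner B at B3LYP-D3(BJ)/def2-SVP, 4.7 eV.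

Now look at the step itself, as drawn: `FC(F)(F)[C:4]#[N+:5][S-:3].C[C:8](c1c(F)c(F)c(F)c(F)c1F)=[O:1]>>C[C@:8]1(c2c(F)c(F)c(F)c(F)c2F)[C:4](C(F)(F)F)=[N:5][S:3][O:1]1`. The step drawn here, read from left to right, is a 1,3-dipolar cycloaddition of a nitrile sulfide to a carbonyl group. This way round is one of two ways in which these two partners could add; calculation alone does not settle which way such partners take in an experiment.

What can you read off the drawing? Partner A is a linear chain of three reacting atoms, with S3 at its end and N5 in the middle, and C4 carries the trifluoromethyl group. In partner B, the carbonyl carbon C8 carries a methyl group and the pentafluorophenyl ring. Two bonds form, C4-C8 and S3-O1. C8-O1 drops to a single bond. C4-N5 is drawn triple on the left and double on the right. The product is a five-membered ring.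

So what do you ask? How long are the new bonds at the saddle point, and how far has each one come? Does anything stop on the way between the two ends?

Take the lengths. The optimised structure has 2.01 Å for C4-C8 and 2.37 Å for S3-O1 at the transition state. Compare the finished ring, with a C4-C8 distance of 1.55 Å at the product end of the path and an S3-O1 distance of 1.72 Å.

Lengths alone leave the electrons out of the story, and here one convention is needed: by bond order is meant the Wiberg bond order in the IAO basis, by charge the IAO charge, at B3LYP-D3(BJ)/def2-SVP. The transition state carries C4-C8 with a bond order of 0.43 at the transition state and S3-O1 with a bond order of 0.30. What of the two multiple bonds? You find C4-N5 with a bond order of 1.99 and C8-O1 with a bond order of 1.47. How far is that along the way? C4-C8 has covered 45% of the way to its product bond order, and S3-O1 has covered 36% of the way to its product bond order. The calculation also assigns a synchronicity of 0.88 at the transition state.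

Where does this point lie between the two ends? The saddle point is central, and the path has a single stage.

Which partner hands over electrons on the way there? In the calculation, partner A has given up 0.20 e of charge at the transition state, and partner B has taken up 0.20 e of charge at the transition state.

Only now do we turn to energies, and here the level is ωB97M-V/def2-TZVP//B3LYP-D3(BJ)/def2-SVP in the gas phase, energies are told in electronic energy and a barrier is measured from the complex of the two partners, save where something else is named. How high is the climb? The calculation gives a barrier of 17.8 kcal/mol above the complex of the two partners, in electronic energy at ωB97M-V/def2-TZVP//B3LYP-D3(BJ)/def2-SVP in the gas phase.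

What does it cost to bend each partner into shape? The electronic distortion energy of partner A at B3LYP-D3(BJ)/def2-SVP in the gas phase, 22.1 kcal/mol, is larger than that of partner B, 13.0 kcal/mol. Now bring in the attraction between the bent partners: the 22.1 kcal/mol of electronic energy to distort partner A, the 13.0 kcal/mol of electronic energy to distort partner B and the electronic interaction energy of -24.7 kcal/mol between them add up to the barrier of 10.4 kcal/mol in electronic energy above the separated molecules at B3LYP-D3(BJ)/def2-SVP in the gas phase.

And where does the step end? It ends with a reaction energy that comes to -28.3 kcal/mol between the minima at the two ends of the path, in electronic energy at ωB97M-V/def2-TZVP//B3LYP-D3(BJ)/def2-SVP in the gas phase.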